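Student: When somebody quotes the barrier of this cycloaddition, which number do they mean?

Tutor: Let us look at the structures before any number. The diene `[CH2:6]=[CH:2][C:8](=[CH2:3])Br` carries a bromine atom on C8, an inner carbon, and its two methylene ends are C3, next to C8, and C6, next to C2. The partner `[CH2:4]=[CH:5][N+](=O)[O-]` has a nitro group on C5, while C4 is a plain methylene end. C6-C4 forms and C3-C5 forms, so a ring closes. C2-C8 rises to a double bond. C6-C2 drops to a single bond, C8-C3 drops to a single bond, and C4-C5 drops to a single bond. In the product `O=[N+]([O-])[C@@H:5]1[CH2:4][CH2:6][CH:2]=[C:8](Br)[CH2:3]1` the nitro-bearing carbon is joined to C3. The reacting atoms form a ring of six at the saddle point, and the arrangement is exo.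

A forecaster who saw only these structures reasoned that the nitro group should pull the acceptor orbital of its alkene down, so that the climb would be easier than for an unsubstituted pair. It thought the bromine would be roughly neutral overall. For the reaction energy the forecaster argued that trading two pi bonds for two sigma bonds should release a great deal of energy, and that the nitro group would not disturb this.

Now a convention is needed: the level is ωB97M-V/def2-TZVP//B3LYP-D3(BJ)/def2-SVP in the gas phase and the energies are given in electronic energy, unless something else is named; a barrier is counted from the separated molecules. For this saddle point the calculation finds a barrier in electronic energy above the separated molecules at ωB97M-V/def2-TZVP//B3LYP-D3(BJ)/def2-SVP in the gas phase that comes to 16.0 kcal/mol. The blind forecast of 15.5 kcal/mol for the barrier in electronic energy above the separated molecules at ωB97M-V/def2-TZVP//B3LYP-D3(BJ)/def2-SVP in the gas phase was 0.5 kcal/mol too low, which counts as a hit. The product side lies at a reaction energy in electronic energy between the separate, relaxed molecules of the two sides at ωB97M-V/def2-TZVP//B3LYP-D3(BJ)/def2-SVP in the gas phase that comes to -51.4 kcal/mol. As to that quantity, the blind forecast of -40.0 kcal/mol for the reaction energy in electronic energy between the separate, relaxed molecules of the two sides at ωB97M-V/def2-TZVP//B3LYP-D3(BJ)/def2-SVP in the gas phase was 11.4 kcal/mol too high.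

Next we change the kind of energy and leave the saddle point alone. With vibrations included, going from electronic energy to electronic energy with zero-point energy at B3LYP-D3(BJ)/def2-SVP in the gas phase raises the barrier, counted from the separated molecules, by 1.9 kcal/mol. One kind further on stands a barrier in enthalpy above the separated molecules at ωB97M-V/def2-TZVP//B3LYP-D3(BJ)/def2-SVP in the gas phase that comes to 17.1 kcal/mol. The same saddle point then shows a barrier in free energy (harmonic, 1 atm) above the separated molecules at ωB97M-V/def2-TZVP//B3LYP-D3(BJ)/def2-SVP in the gas phase that comes to 31.0 kcal/mol.

The treatment of low modes after Grimme places each vibration's entropy between that of a harmonic oscillator and that of a free rotor, closer to the rotor the softer the vibration is, while zero-point energy and enthalpy stay harmonic. Treated this way, the step has a barrier in free energy (low modes after Grimme, 1 atm) above the separated molecules at ωB97M-V/def2-TZVP//B3LYP-D3(BJ)/def2-SVP in the gas phase that comes to 31.5 kcal/mol. With the other standard state it has a barrier in free energy (low modes after Grimme, 1 M) above the separated molecules at ωB97M-V/def2-TZVP//B3LYP-D3(BJ)/def2-SVP in the gas phase that comes to 29.6 kcal/mol.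

Finally, the starting point of the count. The two partners form a complex, and from there the optimised structures yield a barrier in electronic energy above the complex of the two partners at ωB97M-V/def2-TZVP//B3LYP-D3(BJ)/def2-SVP in the gas phase that comes to 19.5 kcal/mol.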